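I look at what sits on the reacting atoms. One molecule is `CO[c:4]1o[cH:2][cH:7][cH:5]1`. The methoxy group sits on C4. The ring oxygen joins C4 to C2, and C2 carries a hydrogen. The other molecule is `C/[N:3]=[CH:8]/c1cccnc1`. C8 carries a hydrogen and the pyridine ring. N3 carries the methyl group. C8 and N3 share a double bond.

Now the fork. The meta pairing forms C2-C8 and C4-N3, as on the exo meta path: `CO[c:4]1o[cH:2][cH:7][cH:5]1.C/[N:3]=[CH:8]/c1cccnc1>>CO[C@@:4]12O[C@@H:2]([CH:7]=[CH:5]1)[C@H:8](c1cccnc1)[N:3]2C`. The ortho pairing forms C4-C8 and C2-N3, as on the exo ortho path: `CO[c:4]1o[cH:2][cH:7][cH:5]1.C/[N:3]=[CH:8]/c1cccnc1>>CO[C@@:4]12O[C@@H:2]([CH:7]=[CH:5]1)[N:3](C)[C@@H:8]2c1cccnc1`. Two bonds form on every path. Each pairing has an exo and an endo path. Four paths stand before me: exo meta, endo meta, endo ortho, exo ortho. On all of them C7-C5 rises to a double bond. C2-C7 drops to a single bond. C5-C4 drops to a single bond. C8-N3 drops to a single bond. The reacting atoms form a ring of six atoms at the transition state.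

I ask what someone would expect from these structures alone. The forecaster reasoned that the methoxy group on C4 would make C2 the most nucleophilic carbon of the ring. It reasoned that C8 would be the electrophilic end of the double bond. The forecaster expected that the best match would join C2 to C8 and close N3 onto C4. It thought that the meta pairing would also lead to a well-stabilized center at C4. The forecaster judged that the ortho pairing would be electronically mismatched. The forecaster expected that both ortho paths would lie above both meta paths. In the meta pair the forecaster expected an attractive contact between the two rings in the endo form. In the ortho pair the forecaster expected that the endo form would only add trouble beside the methoxy group. The forecaster expected that the barriers would rise from endo meta through exo meta and exo ortho to endo ortho.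

Unless something else is named, an energy here is an electronic energy at ωB97M-V/def2-TZVP on geometries from B3LYP-D3(BJ)/def2-SVP in the gas phase and a barrier is counted from the separated molecules. The ordering of the four paths: the blind forecast that the barriers would rise in the order the endo meta path, the exo meta path, the exo ortho path and the endo ortho path does not hold: in rising order of the barrier in electronic energy above the separated molecules at ωB97M-V/def2-TZVP//B3LYP-D3(BJ)/def2-SVP in the gas phase: the exo meta path, 21.6 kcal/mol; the endo meta path, 25.7 kcal/mol; the exo ortho path, 27.0 kcal/mol; the endo ortho path, 29.5 kcal/mol.

Now I follow each path to its saddle point. The bond orders are of Wiberg's kind, in the IAO basis, at B3LYP-D3(BJ)/def2-SVP.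

I take the exo meta path. It has C2-C8 at 2.10 Å and C4-N3 at 1.93 Å at the transition state of the exo meta path. C2-C8 stands at 48% of its change in bond order, and C4-N3 stands at 49% of its change in bond order.

The endo meta path makes the same two bonds. It has C2-C8 at 1.94 Å and C4-N3 at 2.10 Å at the transition state of the endo meta path. C2-C8 stands at 58% of its change in bond order, and C4-N3 stands at 41% of its change in bond order.

I turn to the ortho pairing, with C4-C8 and C2-N3 as the new bonds. The endo ortho path has C4-C8 at 2.25 Å and C2-N3 at 1.85 Å at the transition state of the endo ortho path. C4-C8 stands at 39% of its change in bond order, and C2-N3 stands at 57% of its change in bond order. C2-N3 is further along than C4-C8 at the transition state of the endo ortho path.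

The exo ortho path has C4-C8 at 2.32 Å and C2-N3 at 1.76 Å at the transition state of the exo ortho path. C4-C8 stands at 34% of its change in bond order, and C2-N3 stands at 65% of its change in bond order. At the transition state of the exo ortho path, C2-N3 is further along than C4-C8.

Where do these saddle points stand on their paths? The transition state is central in all four paths.

I set the two meta paths side by side. The barrier in electronic energy above the separated molecules at ωB97M-V/def2-TZVP//B3LYP-D3(BJ)/def2-SVP in the gas phase of the endo meta path lies 4.1 kcal/mol above that of the exo meta path. The exo meta path is favoured over the endo meta path, of the paths computed.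

Then I compare the two exo paths. The barrier in electronic energy above the separated molecules at ωB97M-V/def2-TZVP//B3LYP-D3(BJ)/def2-SVP in the gas phase of the exo meta path lies 5.4 kcal/mol below that of the exo ortho path. The four paths span a range of 7.9 kcal/mol between the lowest and the highest value of the barrier in electronic energy above the separated molecules at ωB97M-V/def2-TZVP//B3LYP-D3(BJ)/def2-SVP in the gas phase in the series.

Now I go on to the products. In rising order of the reaction energy in electronic energy between the separate, relaxed molecules of the two sides at ωB97M-V/def2-TZVP//B3LYP-D3(BJ)/def2-SVP in the gas phase: the exo meta path, -8.7 kcal/mol; the endo meta path, -5.8 kcal/mol, and the endo ortho path, -5.7 kcal/mol, about the same; the exo ortho path, -4.5 kcal/mol.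

Does the reaction energy go along with the barrier here?

Among the four paths, in four of the five pairs that differ in both, the lower barrier in electronic energy above the separated molecules at ωB97M-V/def2-TZVP//B3LYP-D3(BJ)/def2-SVP in the gas phase goes with the lower reaction energy between the separate, relaxed molecules of the two sides, in the other one with the higher; in one further pair the barrier differs though the reaction energy does not.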